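The bicyclic ketone on the left of `CC(C)[C:6]1=[C:1](Cl)[C@H:5]2CC[C@@H:2]1[C:9]2=[O:8]>>CC(C)[C:6]1=[CH:2]CC[CH:5]=[C:1]1Cl.[C-:9]#[O+:8]` carries its carbonyl carbon C9 as a one-atom bridge between C2 and C5. An isopropyl group sits on C6, next to C2, and a chlorine sits on C1, next to C5. The step drawn here, read from left to right, is a cheletropic loss of carbon monoxide from a cyclic ketone to a diene. As drawn, C5-C9 and C2-C9 break, C5-C1 and C6-C2 rise to double bonds, C9-O8 rises to a triple bond, and C1-C6 drops to a single bond. The carbonyl group leaves as carbon monoxide, and the ring remains as the diene `CC(C)C1=CCCC=C1Cl`.

The forecaster reasoned that the alkene between C1 and C6 would assist the breaking bonds through its pi orbital. It thought the isopropyl group and the chlorine would slightly stabilize the developing conjugated system. The forecaster expected the reaction to run downhill, since the new pi bond and the triple-bond character of carbon monoxide should repay the loss of two sigma bonds. It reasoned that the conjugation gained in the diene would add to this.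

The first question for the calculation is how high the saddle point lies, and that number depends on what is counted. For what follows, the level is ωB97M-V/def2-TZVP//B3LYP-D3(BJ)/def2-SVP in the gas phase and the energies are given in electronic energy, unless something else is named; a barrier is counted from the reactant at its lowest located minimum. The calculation gives a 39.2 kcal/mol barrier in electronic energy above the reactant at its lowest located minimum at ωB97M-V/def2-TZVP//B3LYP-D3(BJ)/def2-SVP in the gas phase. The blind forecast of 25.0 kcal/mol for the barrier in electronic energy above the reactant at its lowest located minimum at ωB97M-V/def2-TZVP//B3LYP-D3(BJ)/def2-SVP in the gas phase came out 14.2 kcal/mol too low.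

Starting from that bare electronic energy, the next kind of energy brings in the vibrations. With zero-point energy, the climb comes out as a 36.7 kcal/mol barrier in electronic energy with zero-point energy above the reactant at its lowest located minimum at ωB97M-V/def2-TZVP//B3LYP-D3(BJ)/def2-SVP in the gas phase. Enthalpy comes next, with a 37.1 kcal/mol barrier in enthalpy above the reactant at its lowest located minimum at ωB97M-V/def2-TZVP//B3LYP-D3(BJ)/def2-SVP in the gas phase. The harmonic treatment then yields a 36.5 kcal/mol barrier in free energy (harmonic, 1 atm) above the reactant at its lowest located minimum at ωB97M-V/def2-TZVP//B3LYP-D3(BJ)/def2-SVP in the gas phase. Treating the low modes after Grimme yields a 36.5 kcal/mol barrier in free energy (low modes after Grimme, 1 atm) above the reactant at its lowest located minimum at ωB97M-V/def2-TZVP//B3LYP-D3(BJ)/def2-SVP in the gas phase. The standard state of a free energy for a dissolved species is the reference concentration at which that free energy is quoted, in place of a reference pressure. On that footing, the two treatments yield a 36.5 kcal/mol barrier in free energy (harmonic, 1 M) above the reactant at its lowest located minimum at ωB97M-V/def2-TZVP//B3LYP-D3(BJ)/def2-SVP in the gas phase and a 36.5 kcal/mol barrier in free energy (low modes after Grimme, 1 M) above the reactant at its lowest located minimum at ωB97M-V/def2-TZVP//B3LYP-D3(BJ)/def2-SVP in the gas phase.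

The geometries can also stay fixed while the method changes. Across the methods, keeping the structures of the saddle point and of the minima on both sides as B3LYP-D3(BJ)/def2-SVP gave them, the barrier in electronic energy above the reactant at its lowest located minimum in the gas phase is 35.1 kcal/mol at B3LYP-D3(BJ)/def2-SVP, 37.2 kcal/mol at M06-2X/6-31G(d), 36.5 kcal/mol at M06-2X/def2-TZVP, 41.6 kcal/mol at ωB97X-D/def2-TZVP and 39.2 kcal/mol at ωB97M-V/def2-TZVP. Taken singly, going from B3LYP-D3(BJ)/def2-SVP to M06-2X/6-31G(d)//B3LYP-D3(BJ)/def2-SVP, in electronic energy in the gas phase, raises the barrier, counted from the reactant at its lowest located minimum, by 2.1 kcal/mol; likewise, going from B3LYP-D3(BJ)/def2-SVP to M06-2X/def2-TZVP//B3LYP-D3(BJ)/def2-SVP, in electronic energy in the gas phase, raises the barrier, counted from the reactant at its lowest located minimum, by 1.4 kcal/mol. In the same comparison, going from B3LYP-D3(BJ)/def2-SVP to ωB97X-D/def2-TZVP//B3LYP-D3(BJ)/def2-SVP, in electronic energy in the gas phase, raises the barrier, counted from the reactant at its lowest located minimum, by 6.5 kcal/mol.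

Solvent models come last, one solvent at a time. For the polar case, going from the gas phase to a conductor-like polarizable continuum model of acetonitrile at B3LYP-D3(BJ)/def2-SVP, in electronic energy, raises the barrier, counted from the reactant at its lowest located minimum, by 1.7 kcal/mol, and going from the gas phase to the SMD (solvation model based on density) continuum model of acetonitrile at B3LYP-D3(BJ)/def2-SVP, in electronic energy, raises the barrier, counted from the reactant at its lowest located minimum, by 2.8 kcal/mol. For the other solvent, going from the gas phase to a conductor-like polarizable continuum model of toluene at B3LYP-D3(BJ)/def2-SVP, in electronic energy, moves the barrier, counted from the reactant at its lowest located minimum, by 1.0 kcal/mol, which counts as about the same, and going from the gas phase to the SMD (solvation model based on density) continuum model of toluene at B3LYP-D3(BJ)/def2-SVP, in electronic energy, raises the barrier, counted from the reactant at its lowest located minimum, by 2.2 kcal/mol.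

What remains is where the step leads. The step ends with a reaction energy of 7.7 kcal/mol in electronic energy between the minima at the two ends of the path at ωB97M-V/def2-TZVP//B3LYP-D3(BJ)/def2-SVP in the gas phase. It also carries a reaction energy of 9.0 kcal/mol in electronic energy between the minima at the two ends of the path at B3LYP-D3(BJ)/def2-SVP in the gas phase. The separated species show a reaction energy of 9.2 kcal/mol in electronic energy between the separate, relaxed molecules of the two sides at ωB97M-V/def2-TZVP//B3LYP-D3(BJ)/def2-SVP in the gas phase. The blind forecast of -16.0 kcal/mol for the reaction energy in electronic energy between the separate, relaxed molecules of the two sides at ωB97M-V/def2-TZVP//B3LYP-D3(BJ)/def2-SVP in the gas phase came out 25.2 kcal/mol too low.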